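Notes on this cycloaddition, for later. The forecaster could see the drawn structures, the bonds that change, the level and the medium. It could see no number of the calculation: no barrier, no length, no charge.

The step as drawn: `C1CC([C:7]([CH:9]=[C:3]=[O:1])=[O:2])C1.C[C:10]#[C:5]C>>C[c:10]1[o:2][c:7](C2CCC2)[cH:9][c:3](=[O:1])[c:5]1C`. As drawn, from left to right, this step is a [4+2] cycloaddition of an alpha-oxoketene with an alkyne to a 4H-pyran-4-one. Partner A is `[O:1]=[C:3]=[CH:9][C:7](=[O:2])C1CCC1`, which bears O1, O2, C3, C7 and C9, and partner B is `C[C:10]#[C:5]C`, which bears C5 and C10.

Read the atoms off the drawing. In partner A, C3 is the central ketene carbon, double-bonded to O1 and to C9. C9 carries one hydrogen and is joined to C7, and C7 bears the carbonyl oxygen O2 and the cyclobutyl group. In partner B, C5 and C10 are the two alkyne carbons, each with a methyl group. Two bonds form, O2-C10 and C3-C5. The product holds a six-membered ring. Walking round it gives O2, C7, C9, C3, C5 and C10, with O1 left on C3 as the ring carbonyl and the cyclobutyl group left on C7.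

The forecaster reasoned from these structures toward the bond lengths, the barrier and the look of the transition state. The forecaster judged C3 strongly electrophilic, sitting between a cumulated oxygen and the conjugating enone. It thought the alkyne carbons mildly nucleophilic. The forecaster thought the carbonyl oxygen a weak nucleophile toward an alkyne carbon. The forecaster expected C3-C5 to be the shorter contact at the transition state and O2-C10 to be much longer.

For the barrier, the forecaster thought the cumulene reactive. It argued that an alkyne should be a poorer partner than an alkene, with a stiffer pi system. The two methyl groups should raise the energy of the approach somewhat. From that balance the forecaster inferred a figure for the barrier. The forecaster expected the reaction to release considerable enthalpy on gaining the product ring. The transition state should then look like the reactants, with both new bonds still long and the cumulene just starting to bend. The forecaster concluded that the transition state would be early.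

Now the calculation. The saddle point carries a single imaginary frequency of 360i cm-1, and the path runs in one stage. The level is ωB97M-V/def2-TZVP//B3LYP-D3(BJ)/def2-SVP in the gas phase and the energies are given in enthalpy, unless something else is named; a barrier is counted from the separated molecules. The climb comes out as a 21.8 kcal/mol barrier in enthalpy above the separated molecules at ωB97M-V/def2-TZVP//B3LYP-D3(BJ)/def2-SVP in the gas phase. The blind forecast of 19.0 kcal/mol for the barrier in enthalpy above the separated molecules at ωB97M-V/def2-TZVP//B3LYP-D3(BJ)/def2-SVP in the gas phase came out 2.8 kcal/mol too low. For the whole step the calculation gives a reaction energy in enthalpy between the separate, relaxed molecules of the two sides at ωB97M-V/def2-TZVP//B3LYP-D3(BJ)/def2-SVP in the gas phase that comes to -52.7 kcal/mol.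

Next, the two contacts. The optimised structure has O2-C10 at 2.37 Å at the transition state. The forecast of 2.55 Å for O2-C10 came out 0.18 Å too long. On the carbon side stands C3-C5 at 1.92 Å. The forecast of 2.10 Å for C3-C5 came out 0.18 Å too long. The product end has O2-C10 at 1.37 Å at the product end of the path and C3-C5 at 1.48 Å. Which bond carries the motion at the saddle point? C3-C5 makes up 86% of the stretching of the two forming bonds in the imaginary mode, and O2-C10 makes up 14% of the stretching of the two forming bonds in the imaginary mode.

Then electrons. By bond order is meant the Wiberg bond order in the IAO basis, by charge the IAO charge, at B3LYP-D3(BJ)/def2-SVP. Which frontier pair sits closer in energy? The gap from the HOMO of partner A to the LUMO of partner B at B3LYP-D3(BJ)/def2-SVP, 8.5 eV, is larger than the gap from the HOMO of partner B to the LUMO of partner A at B3LYP-D3(BJ)/def2-SVP, 5.1 eV. On charge, partner B has given up 0.29 e of charge at the transition state, and partner A has taken up 0.29 e of charge at the transition state.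

How far have the bonds come? The bond order of O2-C10 at the transition state, 0.12, is smaller than that of C3-C5, 0.44. Inside partner A the calculation has a C7-C9 bond order of 1.22 at the transition state, an O2-C7 bond order of 1.61 and a C9-C3 bond order of 1.42. The ketene end shows an O1-C3 bond order of 1.85. Partner B shows a C10-C5 bond order of 2.32. O2-C10 has made 11% of its change in bond order, and C3-C5 has made 42% of its change in bond order. The two forming bonds have made 27% of their change in bond order on average. The blind forecast that the transition state would be early holds: this is an early transition state.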